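Bonds to account for in `C[C:4]([CH3:5])=[C:8](C)/[CH:3]=[N:6]/CC#N>>C[C:4](=[CH2:5])/[C:8](C)=[CH:3]\[NH:6]CC#N`: H5-C5 breaks and H5-N6 forms.

The step drawn here, read from left to right, is a [1,5] sigmatropic shift of hydrogen from a methyl group, cis to the imine carbon and facing the lone pair of nitrogen, to the nitrogen of a 1-azadiene, giving a dienamine.

Reading the drawing atom by atom: C5 is a methyl carbon on C4, C4 carries a second methyl group, C8 carries a third, and C3 is the imine carbon bound to N6. N6 bears a methylene group that ends in the cyano group, and that group is drawn alike on both sides. The chain C5, C4, C8, C3, N6 holds five heavy atoms, and H5 goes from one end of it to the other. The double bonds have to move along with it. C5-C4 rises to a double bond, C4-C8 drops to a single bond, C8-C3 rises to a double bond, and C3-N6 drops to a single bond. Each side of the arrow has two double bonds in this chain.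

What I want from these notes is narrow. How high is the saddle point for this shift? From which minimum is that height counted? And how far does the number move when the structures stay and only the method for the energy changes?

Conventions, once: here the level is ωB97M-V/def2-TZVP//B3LYP-D3(BJ)/def2-SVP in the gas phase, energies are told in electronic energy and a barrier is measured from the reactant at its lowest located minimum, save where something else is named. The shift faces a barrier of 29.5 kcal/mol at ωB97M-V/def2-TZVP//B3LYP-D3(BJ)/def2-SVP in the gas phase, in electronic energy, above the reactant at its lowest located minimum.

That count runs from one particular zero. A second starting point gives the same saddle point a barrier of 28.7 kcal/mol at ωB97M-V/def2-TZVP//B3LYP-D3(BJ)/def2-SVP in the gas phase, in electronic energy, above the minimum at the reactant end of the path.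

Next, the method for the energy. One set of structures, the saddle point and the minima on both sides as optimised at B3LYP-D3(BJ)/def2-SVP, gives a barrier in electronic energy above the reactant at its lowest located minimum in the gas phase of 25.1 kcal/mol at B3LYP-D3(BJ)/def2-SVP, 23.4 kcal/mol at PBE0-D3(BJ)/def2-SVP, 24.9 kcal/mol at PBE0-D3(BJ)/def2-TZVP and 29.5 kcal/mol at ωB97M-V/def2-TZVP. Read against the level of the geometry, going from B3LYP-D3(BJ)/def2-SVP to PBE0-D3(BJ)/def2-SVP//B3LYP-D3(BJ)/def2-SVP, in electronic energy in the gas phase, lowers the barrier, counted from the reactant at its lowest located minimum, by 1.7 kcal/mol. On the same reference, going from B3LYP-D3(BJ)/def2-SVP to PBE0-D3(BJ)/def2-TZVP//B3LYP-D3(BJ)/def2-SVP, in electronic energy in the gas phase, moves the barrier, counted from the reactant at its lowest located minimum, by 0.2 kcal/mol: the two values count as about the same.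

Where does the step lead? The step ends with a reaction energy of 2.2 kcal/mol at B3LYP-D3(BJ)/def2-SVP in the gas phase, in electronic energy, between the minima at the two ends of the path. It also has a reaction energy of 1.8 kcal/mol at ωB97M-V/def2-TZVP//B3LYP-D3(BJ)/def2-SVP in the gas phase, in electronic energy, between the minima at the two ends of the path.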